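`CCO[C:2]1=[CH:4][CH:1]=[CH:3][C:9](C)(C)[S:8]1>>CCO[C:2](/[CH:4]=[CH:1]\[CH:3]=[C:9](C)C)=[S:8]`

`C[C:2]1=[CH:4][CH:1]=[CH:3][C:9](C)(C)[S:8]1>>C[C:2](/[CH:4]=[CH:1]\[CH:3]=[C:9](C)C)=[S:8]`

As drawn, from left to right, either reaction is a six-electron ring opening of a 2H-thiopyran, in which the bond from sulfur to the saturated ring carbon breaks, to an open-chain thiocarbonyl compound with a cis middle double bond.

The two reactants differ at one position: the ethoxy member carries an ethoxy group on C2, and the methyl member carries a methyl group there. In each reactant, S8, C2, C4, C1, C3 and C9 make up a six-membered ring, with double bonds between C2 and C4 and between C1 and C3. C9 is the saturated ring carbon and bears two methyl groups. In both reactions, S8-C9 breaks and no new bond forms as drawn. Along the chain of atoms, S8-C2 rises to a double bond and C4-C2 drops to a single bond. C1-C4 rises to a double bond, C3-C1 drops to a single bond, and C9-C3 rises to a double bond. The varied group stands on C2, which is bonded directly to S8, the atom that loses its bond to C9. C2 is therefore next to the breaking bond and is neither of its two ends. The link from C2 to the varied group is drawn single on both sides. Each product is an open chain, with S8 as a thiocarbonyl sulfur on C2 at one end and C9, with its two methyl groups, at the other.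

A gap is called only where it is larger than 1.0 kcal/mol; both members' barriers are counted from the reactant at its lowest located minimum; the numbers compared are electronic energies in the gas phase; both levels use one set of geometries, optimised at B3LYP-D3(BJ)/def2-SVP.

At M06-2X/def2-TZVP the barrier is 24.4 kcal/mol for the ethoxy member and 31.2 kcal/mol for the methyl member: the ethoxy member has the lower barrier, by 6.8 kcal/mol.

The ethoxy member's barrier stands at 25.4 kcal/mol and the methyl member's at 32.3 kcal/mol at ωB97M-V/def2-TZVP; between the two lies a gap of 6.9 kcal/mol, the ethoxy member being the lower.

With the change of level the ethoxy member's barrier moves by +1.0 kcal/mol and the methyl member's by +1.1 kcal/mol; with its sign, as the methyl member's barrier less the ethoxy member's, the gap reads +6.8 kcal/mol and then +6.9 kcal/mol: a move of 0.1 kcal/mol.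

With 263 pairs of 242 reactions of this class counted, by size, the median move is 1.2 kcal/mol for a barrier and 0.2 kcal/mol for a gap, and eight gaps of ten move by 0.4 kcal/mol or less; the order that is called at M06-2X/def2-TZVP, in 154 pairs, stands at ωB97M-V/def2-TZVP in 148, is turned round in none and is too close to call in 6; this pair is one of those counted.

Should a further pair of this class come up, the gap at ωB97M-V/def2-TZVP is estimated as the gap at M06-2X/def2-TZVP, plus or minus 0.4 kcal/mol in eight cases of ten; a single barrier is another matter: its median move, 1.2 kcal/mol, is at least twice the gap's, 0.2 kcal/mol; these numbers are on the change of level alone, not on how true either level is.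

This pair's own move of the gap, 0.1 kcal/mol, lies within the 0.4 kcal/mol that covers eight cases of ten; and the order stands: the lower barrier is the ethoxy member's at M06-2X/def2-TZVP and at ωB97M-V/def2-TZVP.

How often such an estimate holds was counted on some computed cases of the class; for further cases it may hold less often.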